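`CC[N-:5]/[N+:2](C)=[N:4]/C.C[CH:7]=[CH2:8]`

In the chain of three nitrogens, N5 carries an ethyl group and the formal negative charge, the central N2 carries a methyl group and the formal positive charge, and N4 carries a methyl group and is drawn with a double bond to N2. In the alkene, C7 bears a methyl group and C8 is the methylene end. The reaction as drawn is `CC[N-:5]/[N+:2](C)=[N:4]/C.C[CH:7]=[CH2:8]>>CC[N:5]1[N:2](C)[N:4](C)[C@@H:7](C)[CH2:8]1`. As drawn, from left to right, this step is a 1,3-dipolar cycloaddition of an azimine to an alkene. The labels pair the ends of the two partners: N4-C7 forms at the methyl-bearing carbon and N5-C8 forms at the methylene end. These two new bonds close a five-membered ring of N5, N2, N4, C7 and C8, and N4-N2 and C7-C8 each drop to a single bond. In the product, the ethyl group stands on N5, a methyl group on each of N2 and N4, and a methyl group on C7.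

How high is the barrier to this ring closure, how far does its value differ from level to level, and how much energy separates the two sides? The saddle point and the minima on both sides were optimised at B3LYP-D3(BJ)/def2-SVP, and every other level here is a single point on those geometries. The level is B3LYP-D3(BJ)/def2-SVP in the gas phase, the energies are given in electronic energy and a barrier is counted from the separated molecules, unless something else is named. For the step as drawn, the calculation gives a 14.1 kcal/mol barrier above the separated molecules, in electronic energy at B3LYP-D3(BJ)/def2-SVP in the gas phase. The first single point brings a 13.4 kcal/mol barrier above the separated molecules, in electronic energy at B3LYP-D3(BJ)/6-31G(d)//B3LYP-D3(BJ)/def2-SVP in the gas phase. The second single point brings a 16.8 kcal/mol barrier above the separated molecules, in electronic energy at PBE0-D3(BJ)/def2-TZVP//B3LYP-D3(BJ)/def2-SVP in the gas phase.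

Now the two sides of the reaction, with the open-chain partners on one and the ring on the other. The level of the optimisation yields a reaction energy of -33.6 kcal/mol between the separate, relaxed molecules of the two sides, in electronic energy at B3LYP-D3(BJ)/def2-SVP in the gas phase. The first single point yields a reaction energy of -33.3 kcal/mol between the separate, relaxed molecules of the two sides, in electronic energy at B3LYP-D3(BJ)/6-31G(d)//B3LYP-D3(BJ)/def2-SVP in the gas phase. The second single point yields a reaction energy of -34.3 kcal/mol between the separate, relaxed molecules of the two sides, in electronic energy at PBE0-D3(BJ)/def2-TZVP//B3LYP-D3(BJ)/def2-SVP in the gas phase.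

What separates each single-point barrier from the barrier at the level of the optimisation? In electronic energy in the gas phase, the change from B3LYP-D3(BJ)/def2-SVP to B3LYP-D3(BJ)/6-31G(d)//B3LYP-D3(BJ)/def2-SVP moves the barrier, counted from the separated molecules, by 0.7 kcal/mol: the two values count as about the same. In electronic energy in the gas phase, the change from B3LYP-D3(BJ)/def2-SVP to PBE0-D3(BJ)/def2-TZVP//B3LYP-D3(BJ)/def2-SVP raises the barrier, counted from the separated molecules, by 2.7 kcal/mol.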